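A: Here is the reaction, `C[C:6]1=[CH:1]N[C:5](=O)[C:7](=O)C1>>C[C@@:6]1([C@H:1]2N[C:5]2=O)C[C:7]1=O`. The forecaster thought at once of a ring contraction that would leave two three-membered rings, each carrying a carbonyl group.

B: Let me read the bonds off the drawing. The six-membered ring of `C[C:6]1=[CH:1]N[C:5](=O)[C:7](=O)C1` holds two neighbouring carbonyl carbons, C5 and C7. The bond C5-C7 breaks. C5-C1 forms and closes a three-membered ring with the nitrogen. C7-C6 forms and closes a three-membered ring with the methylene carbon. C6 carries the methyl group. And C6-C1 drops to a single bond that links the two small rings in `C[C@@]1([C@H]2NC2=O)CC1=O`.

A: Yes, and the four reacting atoms make a four-membered ring at the saddle point. The forecaster reasoned that a product with two such small carbonyl rings should lie high above the reactant. It reasoned that the transition state would have to reach toward the product geometry, so it expected a late one.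

B: What did it say about help from the substituents?

A: The forecaster thought that the nitrogen lone pair would stabilise the reactant through the C5 carbonyl and the double bond. The forecaster judged the bond between the two carbonyl carbons weaker than an ordinary alkane bond, which it thought would take something off the cost. The forecaster concluded that the barrier should still be very high.

B: And the two new bonds?

A: Both were expected to be already fairly short at the transition state. The forecaster expected C5-C1 to be a little the shorter, because it thought the nitrogen-bearing carbon would be the more ready partner.

B: Then geometry comes next. What separates C5 and C1 at the saddle point?

A: The calculation gives a C5-C1 distance of 1.77 Å at the transition state, set against a C5-C1 distance of 1.48 Å at the product end of the path. On this length, the blind forecast of 1.85 Å for C5-C1 at the transition state is 0.08 Å longer than the calculated value and counts as a hit.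

B: And the bond to the methyl-bearing carbon?

A: There the calculation gives a C7-C6 distance of 1.69 Å. On this one, the forecast of 1.92 Å for C7-C6 is 0.23 Å longer than the calculated value.

B: Put the two side by side for me.

A: C7-C6 at the transition state, 1.69 Å, is shorter than C5-C1, 1.77 Å. So the forecast that C5-C1 would be the shorter of the two does not hold. The bond being given up has a C5-C7 distance of 1.55 Å at the reactant end of the path, and the calculation puts a C5-C7 distance of 2.21 Å at the transition state.

B: Lengths are one gauge. How far have the bond orders come?

A: A word on terms: by bond order is meant the Wiberg bond order in the IAO basis, by charge the IAO charge, at B3LYP-D3(BJ)/def2-SVP. By that gauge C5-C1 has made 53% of its change in bond order at the transition state, and C7-C6 has made 61% of its change in bond order. For the breaking bond, C5-C7 has made 75% of its change in bond order.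

B: And the former double bond?

A: The calculation finds C6-C1 with a bond order of 1.14. Over the set, the three forming and breaking bonds have made 63% of their change in bond order on average, and the calculation gives a synchronicity of 0.91 at the transition state. The path runs in one stage.

B: Where on the path does that put the saddle point?

A: On its position, the blind forecast that the transition state would be late holds: this is a late transition state.

B: Now the energies. What is the convention?

A: For these, what follows is electronic energy at ωB97M-V/def2-TZVP on geometries from B3LYP-D3(BJ)/def2-SVP in the gas phase wherever nothing else is named, with each barrier counted from the minimum at the reactant end of the path. Between the two ends the calculation gives a reaction energy of 65.8 kcal/mol in electronic energy between the minima at the two ends of the path at ωB97M-V/def2-TZVP//B3LYP-D3(BJ)/def2-SVP in the gas phase.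

B: And the climb to the saddle point?

A: The calculation gives a barrier of 108.7 kcal/mol in electronic energy above the minimum at the reactant end of the path at ωB97M-V/def2-TZVP//B3LYP-D3(BJ)/def2-SVP in the gas phase. On the barrier, the blind forecast of 78.0 kcal/mol for the barrier in electronic energy above the minimum at the reactant end of the path at ωB97M-V/def2-TZVP//B3LYP-D3(BJ)/def2-SVP in the gas phase lies 30.7 kcal/mol under the calculated value.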